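`C/[CH:6]=[CH:3]\[CH2:5][O:4]/[CH:1]=[CH:8]/c1ccc(C#N)cc1`

How does this ether end up as an aldehyde, and how high is the climb on the way there?

Let us begin with what the drawing shows. C8 carries a benzene ring with a cyano group on it, and C8 is joined by a double bond to C1. C1 holds O4, and O4 holds the methylene carbon C5. Next to C5 stands C3, which is joined by a double bond to C6, and C6 carries a methyl group. Here is the whole change: `C/[CH:6]=[CH:3]\[CH2:5][O:4]/[CH:1]=[CH:8]/c1ccc(C#N)cc1>>C[C@@H:6]([CH:3]=[CH2:5])[C@@H:8](c1ccc(C#N)cc1)[CH:1]=[O:4]`. As drawn, from left to right, this step is a Claisen-type [3,3]-sigmatropic rearrangement of an allyl vinyl or allyl aryl ether, sulfide or amine.

Set the two sides against each other and you can name what must happen. C8-C6 forms and O4-C5 breaks. C1-O4 rises to a double bond and C5-C3 rises to a double bond. C8-C1 drops to a single bond and C3-C6 drops to a single bond. At the transition state the reacting atoms form a ring of six atoms, and its shape is a boat.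

Before any numbers, consider what a forecaster expected from the structures. The forecaster reasoned that the oxygen lone pair would stabilise the developing carbonyl. It expected the allylic carbon-oxygen bond to be the main driver of the step. It expected O4-C5 to change before C8-C6. The forecaster thought that the aryl group on C8 should favour a transition state with C8-C6 comparatively undeveloped. It expected the transition state to sit around the middle of the path. The forecaster judged that eclipsing in the boat would put the barrier above a chair value. It expected a single stage through the one transition state, with no intermediate.

Now to the calculation. Here the level is B3LYP-D3(BJ)/def2-SVP in the gas phase, energies are told in electronic energy and a barrier is measured from the minimum at the reactant end of the path, save where something else is named. By bond order is meant the Wiberg bond order in the IAO basis. Take C8-C6 and O4-C5: the point at 1% of the stretch of the path in which the bonds change has an electronic energy at B3LYP-D3(BJ)/def2-SVP in the gas phase of 15.8 kcal/mol above the minimum at the reactant end of the path, with 2.82 Å for C8-C6 (bond order 0.02), 1.53 Å for O4-C5 (0.84).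

Where does the transition state lie? The transition state is reached at 39% of the stretch of the path in which the bonds change. For its place by bond order, the blind forecast that the transition state would be central holds: the two forming and breaking bonds have made 44% of their change in bond order at the transition state, on average: by that measure (under 40% early, over 60% late) it is central; where it lies on the way, in per cent of the stretch, is another measure.

Do the two bonds change together or one after the other? O4-C5 has made half of its change by 29% of the stretch of the path in which the bonds change, and C8-C6 has made half of its change by 63% of that stretch. On the sequence: the blind forecast that O4-C5 would change before C8-C6 along the path holds: along the path O4-C5 changes before C8-C6. The forecast that the path would run in one stage holds: along the path the bonds change in one stage.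

How high is the climb to that transition state? The calculation gives a barrier that comes to 36.2 kcal/mol in electronic energy above the minimum at the reactant end of the path at ωB97M-V/def2-TZVP//B3LYP-D3(BJ)/def2-SVP in the gas phase. Beside it stands a barrier that comes to 29.7 kcal/mol in electronic energy above the minimum at the reactant end of the path at B3LYP-D3(BJ)/def2-SVP in the gas phase. The blind forecast of 31.0 kcal/mol for the barrier in electronic energy above the minimum at the reactant end of the path at B3LYP-D3(BJ)/def2-SVP in the gas phase was 1.3 kcal/mol too high, which counts as a hit.

Now return to C8-C6 and O4-C5: the point at 52% of the stretch of the path in which the bonds change has an electronic energy at B3LYP-D3(BJ)/def2-SVP in the gas phase of 28.3 kcal/mol above the minimum at the reactant end of the path, with 2.39 Å for C8-C6 (bond order 0.35), 2.23 Å for O4-C5 (0.18). At 52% of that stretch the path is not yet at its end: the energy there lies 36.2 kcal/mol above the minimum at the product end of the path. The step comes with a -7.9 kcal/mol reaction energy in electronic energy between the minima at the two ends of the path at B3LYP-D3(BJ)/def2-SVP in the gas phase.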